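`N#Cc1ccc([C:2]2=[CH:4][CH:3]=[CH:1][CH2:9][S:6](=O)(=O)[CH2:8]2)cc1>>N#Cc1ccc([C:2](/[CH:4]=[CH:3]\[CH:1]=[CH2:9])=[CH2:8])cc1.O=[S:6]=O`

`CO[C:2]1=[CH:4][CH:3]=[CH:1][CH2:9][S:6](=O)(=O)[CH2:8]1>>CO[C:2](/[CH:4]=[CH:3]\[CH:1]=[CH2:9])=[CH2:8].O=[S:6]=O`

The two reactions drawn here belong to one class: read from left to right, each is a cheletropic loss of sulfur dioxide from a 2,7-dihydrothiepine 1,1-dioxide to a hexa-1,3,5-triene whose middle double bond is cis along the chain.

In the 4-cyanophenyl member and the methoxy member alike, the seven-membered ring runs from S6 through C8, C2, C4, C3, C1 and C9 back to S6. S6 carries two oxygen atoms and is bonded to the two methylene carbons C8 and C9, while C4-C2 and C1-C3 are the ring's two double bonds. Two bonds break, C9-S6 and C8-S6, and no new bond forms between atoms that were apart, so the ring opens and S6 leaves with its two oxygen atoms as sulfur dioxide. C9-C1, C3-C4 and C2-C8 each rises to a double bond, and C1-C3 and C4-C2 each drops to a single bond. The other product is a chain of six carbons in the order C9, C1, C3, C4, C2, C8, with double bonds at both ends and in the middle. The one group that is changed sits on C2. In the 4-cyanophenyl member, C2 carries a benzene ring with a cyano group at the opposite ring position; in the methoxy member, C2 carries the oxygen atom of a methoxy group. C2 has no bond to S6. It stands next to C8, which loses its bond to S6, and it is an end of both C2-C8 and C4-C2. The group stays on C2 in the triene, with its bond to C2 drawn single on both sides.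

The barriers are given at B3LYP-D3(BJ)/def2-SVP, in the gas phase, all of them; for either member a barrier is the height above the reactant at its lowest located minimum; a gap is called only where it is larger than 1.0 kcal/mol; the geometries come from B3LYP-D3(BJ)/def2-SVP for both kinds of energy, the harmonic frequencies from the same level; the free energies are for 298.15 K, each molecule taken as an ideal gas at 1 atm. In electronic energy, the 4-cyanophenyl member has a barrier of 21.3 kcal/mol and the methoxy member one of 17.4 kcal/mol: the two lie 3.9 kcal/mol apart, and the methoxy member has the lower barrier. In free energy the barrier is 17.3 kcal/mol for the 4-cyanophenyl member and 14.6 kcal/mol for the methoxy member: the two lie 2.7 kcal/mol apart, and the methoxy member has the lower barrier. Between electronic energy and free energy the two barriers move by -4.0 kcal/mol (the 4-cyanophenyl member) and -2.8 kcal/mol (the methoxy member); with its sign, as the methoxy member's barrier less the 4-cyanophenyl member's, the gap reads -3.9 kcal/mol and then -2.7 kcal/mol: a move of 1.2 kcal/mol. Among 128 counted pairs that 92 reactions of the class form, a single barrier moves by a median of 4.3 kcal/mol, the gap of a pair by a median of 0.4 kcal/mol, signs left aside; eight of ten gaps stay within 0.8 kcal/mol; of the 67 pairs whose gap is called in electronic energy, the order in free energy is the same in 53, the reverse in none and too close to call in 14; the class's count takes in this pair too. With a further pair of the class in view, the gap in free energy is estimated as the gap in electronic energy, plus or minus 0.8 kcal/mol in eight cases of ten; a single barrier is another matter: its median move, 4.3 kcal/mol, is at least twice the gap's, 0.4 kcal/mol; the 0.8 kcal/mol comes from the spread of the gaps' moves and says nothing of the error of the harmonic treatment. With 1.2 kcal/mol, the move of this pair's gap lies beyond the allowance of 0.8 kcal/mol; the methoxy member has the lower barrier in electronic energy and in free energy alike: the order holds.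

How often such an estimate holds was counted on some computed cases of the class; for further cases it may hold less often.

B3LYP-D3(BJ)/def2-SVP puts the electronic barriers too low: on the same geometries ωB97M-V/def2-TZVP gives 38.1 kcal/mol for the 4-cyanophenyl member and 34.6 kcal/mol for the methoxy member.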